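Question: which bonds have to be made and broken in `[H]/N=C(N)/[C:3](=[N:9]/[H])[CH:4](N)[OH:6]>>[H]/N=C(\N)[C:3]1([OH:6])[NH:9][CH:4]1N`, what barrier does the step have in each of two kinds of calculation, where does it stand among the steps of its class, and what allowance applies to a next step of that class? A class here gathers steps in which the same bonds change; in this step a carbon-nitrogen bond forms, a carbon-oxygen bond forms, a carbon-oxygen bond breaks and a carbon-nitrogen double bond becomes a single bond; its fellow members are steps that start from one molecule, from a public data set, recomputed here. Membership goes by the changing bonds and by which of them share an atom, not by what else the molecule bears; the largest member has 9 non-hydrogen atoms. C4-N9 and C3-O6 are the bonds to make, C4-O6 is the bond to break, and C3-N9 drops to a single bond. The reactant is an open chain of three carbons. C4, at one end of the chain, carries the hydroxyl group through O6, an amino group and one hydrogen. C3, in the middle, is an imine carbon whose double bond goes to N9, and N9 carries one hydrogen. The third carbon, bonded to C3, is the centre of an amidine group, with an imine nitrogen and an amino group of its own. At the saddle point the reacting atoms form a ring of four atoms. The product holds a new three-membered ring of C3, N9 and C4, in which C3 now bears the hydroxyl group on O6 beside the amidine group, and N9 is a ring nitrogen. Geometries from B3LYP-D3(BJ)/def2-SVP; on them electronic energies in the gas phase, barriers from the minimum at the reactant end of the path. The barrier of this step: 54.2 kcal/mol at M06-2X/def2-TZVP; 51.7 kcal/mol at ωB97M-V/def2-TZVP; the move, -2.5 kcal/mol. The class's own record, 74 steps computed alike: a median move of -2.6 kcal/mol, eight of ten from -3.7 kcal/mol to -1.8 kcal/mol: this step lies inside that span. Add the class's median to a barrier at M06-2X/def2-TZVP: in eight of ten or more of these steps the sum lay within 1.1 kcal/mol of the barrier at ωB97M-V/def2-TZVP; on a next step of the class allow for as much. If nothing is added, this step's barrier at M06-2X/def2-TZVP is 2.5 kcal/mol off the one at ωB97M-V/def2-TZVP; adding the median gives 51.6 kcal/mol and leaves 0.1 kcal/mol: within the allowance. This step belongs to the 74 steps counted.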